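What sits on the reacting atoms, as drawn in `CC[CH:2]=[N+:8]=[N-:6].CN(C)C(=O)[C:1]#[CH:5]>>CC[C@@H:2]1[N:8]=[N:6][C:1](C(=O)N(C)C)=[CH:5]1`? C2 of the diazo compound carries an ethyl group and a hydrogen. C1 of the alkyne carries the dimethylamide group, and C5 carries a hydrogen.

What must change? Two bonds form, C2-C5 and N6-C1, and a five-membered ring closes. C5-C1 drops to a double bond, and C2-N8 drops to a single bond.

As drawn, from left to right, this step is a 1,3-dipolar cycloaddition of a diazo compound to an alkyne.

How high is the climb, and what could anyone say from the structures alone? The forecaster reasoned that the ethyl group would raise the donor level of the dipole. The forecaster argued that the amide would be a weaker acceptor than an ester or a ketone, and it expected that to keep the barrier up. The forecaster also reasoned that trading a triple bond and a cumulated dipole for two ring bonds and two conjugated double bonds would favour the product strongly.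

Any height needs a convention before it means anything. What follows is electronic energy at ωB97M-V/def2-TZVP on geometries from B3LYP-D3(BJ)/def2-SVP in the gas phase, with each barrier counted from the separated molecules, wherever nothing else is named.

So what does the saddle point cost? The saddle point has a barrier of 9.7 kcal/mol above the separated molecules, in electronic energy at ωB97M-V/def2-TZVP//B3LYP-D3(BJ)/def2-SVP in the gas phase. The blind forecast of 13.0 kcal/mol for the barrier in electronic energy above the separated molecules at ωB97M-V/def2-TZVP//B3LYP-D3(BJ)/def2-SVP in the gas phase came out 3.3 kcal/mol too high.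

Is a bare electronic energy the quantity a sceptic wants, though? Take the zero-point energy, where the calculation arrives at a barrier of 10.7 kcal/mol above the separated molecules, in electronic energy with zero-point energy at ωB97M-V/def2-TZVP//B3LYP-D3(BJ)/def2-SVP in the gas phase. Enthalpy comes next, with a barrier of 10.3 kcal/mol above the separated molecules, in enthalpy at ωB97M-V/def2-TZVP//B3LYP-D3(BJ)/def2-SVP in the gas phase. Free energy brings a barrier of 23.0 kcal/mol above the separated molecules, in free energy (harmonic, 1 atm) at ωB97M-V/def2-TZVP//B3LYP-D3(BJ)/def2-SVP in the gas phase. And what of the low modes? Their treatment after Grimme brings a barrier of 23.8 kcal/mol above the separated molecules, in free energy (low modes after Grimme, 1 atm) at ωB97M-V/def2-TZVP//B3LYP-D3(BJ)/def2-SVP in the gas phase.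

A standard state is the reference pressure or concentration at which each species has its free energy counted. With the molar standard state, the harmonic treatment stands at a barrier of 21.1 kcal/mol above the separated molecules, in free energy (harmonic, 1 M) at ωB97M-V/def2-TZVP//B3LYP-D3(BJ)/def2-SVP in the gas phase. The treatment after Grimme stands at a barrier of 21.9 kcal/mol above the separated molecules, in free energy (low modes after Grimme, 1 M) at ωB97M-V/def2-TZVP//B3LYP-D3(BJ)/def2-SVP in the gas phase.

What if the geometries stay and the level of theory changes? The barrier in electronic energy above the separated molecules in the gas phase, always with the saddle point and the minima on both sides as optimised at B3LYP-D3(BJ)/def2-SVP, comes to 6.3 kcal/mol at B3LYP-D3(BJ)/def2-SVP, 8.3 kcal/mol at B3LYP-D3(BJ)/def2-TZVP, 10.9 kcal/mol at M06-2X/def2-TZVP, 10.0 kcal/mol at ωB97X-D/6-311+G(d,p) and 9.7 kcal/mol at ωB97M-V/def2-TZVP. Take the shifts one at a time. In electronic energy in the gas phase, the change from B3LYP-D3(BJ)/def2-SVP to B3LYP-D3(BJ)/def2-TZVP//B3LYP-D3(BJ)/def2-SVP raises the barrier, counted from the separated molecules, by 2.0 kcal/mol. Next, in electronic energy in the gas phase, the change from B3LYP-D3(BJ)/def2-SVP to M06-2X/def2-TZVP//B3LYP-D3(BJ)/def2-SVP raises the barrier, counted from the separated molecules, by 4.6 kcal/mol. Last, in electronic energy in the gas phase, the change from B3LYP-D3(BJ)/def2-SVP to ωB97X-D/6-311+G(d,p)//B3LYP-D3(BJ)/def2-SVP raises the barrier, counted from the separated molecules, by 3.7 kcal/mol.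

Where does the step lead? The step shows a reaction energy that comes to -52.9 kcal/mol between the minima at the two ends of the path, in electronic energy at B3LYP-D3(BJ)/def2-SVP in the gas phase. It also shows a reaction energy that comes to -55.4 kcal/mol between the minima at the two ends of the path, in electronic energy at ωB97M-V/def2-TZVP//B3LYP-D3(BJ)/def2-SVP in the gas phase. The calculation finds a reaction energy that comes to -59.1 kcal/mol between the separate, relaxed molecules of the two sides, in electronic energy at ωB97M-V/def2-TZVP//B3LYP-D3(BJ)/def2-SVP in the gas phase. The blind forecast of -52.0 kcal/mol for the reaction energy in electronic energy between the separate, relaxed molecules of the two sides at ωB97M-V/def2-TZVP//B3LYP-D3(BJ)/def2-SVP in the gas phase came out 7.1 kcal/mol too high.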